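Note to self, start with what sits on the reacting atoms as drawn: `C[S@@:7]([CH2:6][CH3:3])=[N:8]S(=O)(=O)c1ccccc1Cl>>[CH2:3]=[CH2:6].C[S:7][NH:8]S(=O)(=O)c1ccccc1Cl`. As drawn, from left to right, this step is a syn elimination of a sulfilimine over five centres, the nitrogen taking the beta hydrogen, giving an alkene and a sulfenamide. On the left stands one molecule, `[CH3:3][CH2:6][S@:7](C)=[N:8]S(=O)(=O)c1ccccc1Cl`. Its sulfur, S7, carries three groups: a methyl group, an ethyl group bonded through its methylene carbon C6, and N8, drawn with a double bond to sulfur. C3 is the methyl end of that ethyl group, and H3 is one of its three hydrogens. N8 has one further neighbour, the sulfur of a sulfonyl group, and N8 bears no hydrogen on this side. That sulfonyl group sits on a benzene ring, with a chlorine on the ring carbon next to the point of attachment. S7 is drawn as a stereocentre here. On the right stand two molecules. One is ethene, `[CH2:3]=[CH2:6]`, made of C3 and C6 with two hydrogens each. The other is the sulfenamide `C[S:7][NH:8]S(=O)(=O)c1ccccc1Cl`, where the sulfur has two neighbours, the methyl group and N8, and N8 has three: that sulfur, the sulfonyl sulfur and the former H3. Now the bonds. H3-N8 is the new bond on the product side, as H3 passes from C3 to N8. The C3-H3 bond breaks, and C6-S7 breaks as well. C3-C6 rises to a double bond. The sulfur-nitrogen bond is drawn double on the left and single on the right. The geometries come from B3LYP-D3(BJ)/def2-SVP and stay the same at both levels; by reaction energy is meant the difference between the separate, relaxed molecules of the two sides; electronic energies in the gas phase are used throughout. For this step the calculation gives a reaction energy of -4.2 kcal/mol at B3LYP/def2-SVP and of 2.4 kcal/mol at B3LYP-D3(BJ)/def2-SVP, a shift of +6.6 kcal/mol; the two levels give the reaction energy opposite signs. In this class, with 39 steps counted, shifts run from +5.8 kcal/mol to +9.8 kcal/mol in eight cases of ten, with a median of +6.6 kcal/mol; this step, one of those counted, lies inside that span. Given a further step of the class, add 6.6 kcal/mol to the value at B3LYP/def2-SVP, and the result estimates its reaction energy at B3LYP-D3(BJ)/def2-SVP, with a margin of 3.2 kcal/mol (how far the span above reaches from its median); that margin is on the change of level alone. On this step -4.2 kcal/mol plus 6.6 kcal/mol gives 2.4 kcal/mol, which is the value computed at B3LYP-D3(BJ)/def2-SVP to the tenth.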